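`COC(=O)[N:5]=[N+:1]=[N-:4].C[CH:2]=[CH2:7]>>COC(=O)[N:5]1[N:1]=[N:4][C@H:2](C)[CH2:7]1`

`COC(=O)[N:5]=[N+:1]=[N-:4].CC(C)O[CH:2]=[CH2:7]>>COC(=O)[N:5]1[N:1]=[N:4][C@@H:2](OC(C)C)[CH2:7]1`

The pair shown is made of two reactions of a single class: from left to right as drawn, a 1,3-dipolar cycloaddition of an azide to an alkene each time.

One group is swapped between the two drawings: C2 of the alkene carries a methyl group in the methyl member and an isopropoxy group, joined through its oxygen, in the isopropoxy member. The left-hand side of each reaction holds two separate molecules. One is the azide, common to both members, a chain of N5, N1 and N4 with the methoxycarbonyl group on N5 and formal charges on N1 and N4. The other is the alkene, with C2 double-bonded to the methylene end, C7. The right-hand side holds one molecule, a ring of five atoms running N5, N1, N4, C2, C7 and back to N5, and the formal charges are gone. Two bonds are new on that side: N5-C7 and N4-C2. No pair of atoms joined on the left is parted on the right. N5-N1 drops to a single bond, and C7-C2 drops to a single bond. The changed group sits directly on an atom whose bonds change: on the left that atom, C2, is an alkene carbon, and on the right it is a ring carbon bonded to N4 and C7.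

Neither kind of energy has structures of its own: structures and harmonic frequencies are those of B3LYP-D3(BJ)/def2-SVP; a difference of 1.0 kcal/mol or less is too close to call; above that, the lower reaction energy is the more negative or less positive one; the level B3LYP-D3(BJ)/def2-SVP and the gas phase are common to the four reaction energies; for both members the reaction energy is taken between the separate, relaxed molecules of the two sides, right-hand side less left-hand side; free energy is meant at 298.15 K, with each molecule as an ideal gas at 1 atm; where two molecules become one, the free motion of two is traded for vibration in one, and the entropy so lost puts the reaction energy in free energy above the electronic one.

The reaction energies in electronic energy are -30.3 kcal/mol (the methyl member) and -27.8 kcal/mol (the isopropoxy member); the two differ by 2.5 kcal/mol, with the methyl member the lower.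

The methyl member has a reaction energy of -13.7 kcal/mol in free energy, the isopropoxy member one of -12.0 kcal/mol; the difference comes to 1.7 kcal/mol, and the lower value belongs to the methyl member.

The isopropoxy member's reaction energy less the methyl member's equals the energy of an exchange on paper, in which the isopropoxy member's reaction runs forwards and the methyl member's backwards.

Between electronic energy and free energy the shifts in reaction energy are +16.6 kcal/mol for the methyl member, +15.8 kcal/mol for the isopropoxy member; the difference was +2.5 kcal/mol and becomes +1.7 kcal/mol: a change of 0.8 kcal/mol.

In this class, where 490 pairs of 505 reactions are counted, 0.4 kcal/mol is the median size of a difference's change, 17.6 kcal/mol that of a reaction energy's shift; in eight pairs out of ten the change is 0.7 kcal/mol or less; 350 pairs can be ranked in electronic energy, and in free energy the ranking is unchanged in 320, reversed in 1 and lost, as too close, in 29; that count includes this pair.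

Given a further pair from this class, take the difference as it stands in electronic energy and use that value in free energy: eight pairs out of ten stay within 0.7 kcal/mol; the lower member stays the lower in 320 of 350 pairs that can be ranked; the 0.4 kcal/mol of a difference compares with 17.6 kcal/mol for a reaction energy on its own: at least double; whether the harmonic treatment is right in itself, these counts do not say.

For this pair the rule is off by 0.8 kcal/mol, a miss outside the 0.7 kcal/mol that covers eight pairs in ten; the methyl member stays the lower member, in electronic energy and in free energy.

How often such an estimate holds was counted on some computed cases of the class; for further cases it may hold less often.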